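`COC[C:3]1=[CH:6][C:8](=O)[C@H:5]1[Si](C)(C)C>>COC/[C:3]([CH:6]=[C:8]=O)=[CH:5]/[Si](C)(C)C`

`C[Si](C)(C)[C@@H:5]1[C:8](=O)[CH:6]=[C:3]1c1ncco1>>C[Si](C)(C)/[CH:5]=[C:3](/c1ncco1)[CH:6]=[C:8]=O`

Read from left to right, both reactions drawn here are of one class: each is an electrocyclic ring opening of a cyclobutenone to a vinylketene.

In the methoxymethyl member and the oxazol-2-yl member alike, the reactant is built on a four-membered carbon ring that holds a ketone and one carbon-carbon double bond, and its saturated ring carbon bears a trimethylsilyl group and a hydrogen. In the labelled drawings the ring runs C3, C6, C8, C5: C8 carries the carbonyl oxygen, C3 and C6 share the ring double bond, and C5 bears the trimethylsilyl group. The drawn change is the same in both reactions. C8-C5 breaks, and the ring opens. C3-C5 rises to a double bond, C6-C3 drops to a single bond, and C8-C6 rises to a double bond. The one group that differs stands on C3: a methoxymethyl group in the methoxymethyl member, where a methylene carbon links C3 to a methoxy oxygen, and an oxazol-2-yl group in the oxazol-2-yl member. The oxazol-2-yl group is a five-membered ring with one nitrogen and one oxygen, attached through the carbon between those two. C3 is bonded to C5, an end of the breaking bond, and its own two ring bonds change order. Each product is an open chain in which C8, its oxygen and C6 form the ketene unit, and C3 keeps the varied group and is double-bonded to C5, the silyl-bearing carbon.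

The zero of both barriers is the reactant at its lowest located minimum; which barrier is the lower is said only for gaps over 1.0 kcal/mol; the kind of energy and the medium stay the same throughout: electronic energy, in the gas phase; the energies at both levels rest on the geometries optimised at B3LYP-D3(BJ)/def2-SVP.

At B3LYP-D3(BJ)/def2-SVP one finds a barrier of 21.7 kcal/mol for the methoxymethyl member and of 23.2 kcal/mol for the oxazol-2-yl member: the two lie 1.5 kcal/mol apart, and the methoxymethyl member has the lower barrier.

At ωB97M-V/def2-TZVP the barrier is 23.2 kcal/mol for the methoxymethyl member and 25.0 kcal/mol for the oxazol-2-yl member: the methoxymethyl member has the lower barrier, by 1.8 kcal/mol.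

From B3LYP-D3(BJ)/def2-SVP to ωB97M-V/def2-TZVP the methoxymethyl member's barrier moves by +1.5 kcal/mol and the oxazol-2-yl member's by +1.8 kcal/mol; taken as the oxazol-2-yl member's barrier less the methoxymethyl member's, the gap is +1.5 kcal/mol at B3LYP-D3(BJ)/def2-SVP and +1.8 kcal/mol at ωB97M-V/def2-TZVP, a move of 0.3 kcal/mol.

Taking the counted pairs of the class together, 350 pairs of 307 reactions, barriers move by 3.1 kcal/mol in the median, gaps by 0.5 kcal/mol, each taken without its sign; in eight of ten pairs the gap moves by 0.9 kcal/mol at most; among the 237 pairs with a called gap at B3LYP-D3(BJ)/def2-SVP the order is the same at ωB97M-V/def2-TZVP for 192, the other way round for none and too close to call for 45; this pair is one of those counted.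

If a further pair of this class is in question, the gap at B3LYP-D3(BJ)/def2-SVP carries over to ωB97M-V/def2-TZVP as it is, within 0.9 kcal/mol in eight cases of ten; against a gap's 0.5 kcal/mol, a barrier's own median move is 3.1 kcal/mol: twice as much or more; none of these numbers says how accurate either level is.

Here the gap moves by 0.3 kcal/mol, which is within the allowance of 0.9 kcal/mol; the order of the two holds, with the methoxymethyl member the lower at B3LYP-D3(BJ)/def2-SVP as at ωB97M-V/def2-TZVP.

How often such an estimate holds was counted on some computed cases of the class; for further cases it may hold less often.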